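`C=C([C@@H](Cc1c(cc(C)c(c1O)[CH:10]=[O:2])O)O)CCC1CCCCC1.C1C[C@@H](C([OH:7])=O)[N:8]([C:4]2CCOC[CH:6]=2)C1`

At the transition state of this step, is H7 nearer to O7 or to O2? The reaction as drawn is `C=C([C@@H](Cc1c(cc(C)c(c1O)[CH:10]=[O:2])O)O)CCC1CCCCC1.C1C[C@@H](C([OH:7])=O)[N:8]([C:4]2CCOC[CH:6]=2)C1>>C1CCCCC1CCC(=C)[C@@H](Cc1c(c([C@@H:10]([OH:2])[C@@H:6]2/[C:4](CCOC2)=[N+:8]2/CCC[C@H]2C(=O)[O-:7])c(C)cc1O)O)O`. The drawing shows an addition of a proline enamine to an aldehyde.

On the left stand two molecules. In the substrate, C10 is the aldehyde carbon, double-bonded to O2. It is attached to a benzene ring, and the ring carbon bearing it has a methyl-bearing carbon on one side and a hydroxyl-bearing carbon on the other. The pyranone proline enamine has a six-membered ring with one oxygen atom in it and a five-membered ring with one nitrogen. N8 is that nitrogen, and it is bonded to C4, which has a double bond to C6. The carbon next to N8 in the proline ring carries the acid group, and O7 of that group bears H7.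

Comparing the two sides: C10-C6 forms, O2-H7 forms, and H7-O7 breaks. C4-C6 becomes a single bond, N8-C4 turns into a double bond, and C10-O2 becomes a single bond. In the product, N8 carries a formal positive charge and O7 a formal negative one.

What has to be known about the saddle point? How wide is the gap between C10 and C6 there, and where does H7 stand between the two oxygens?

The optimised structure has a C10-C6 distance of 2.04 Å at the saddle point, and beside it stands C10-C6 at 1.57 Å at the path's product end. Between the two oxygens, O2-H7 at the saddle, 1.51 Å, is longer than H7-O7, 1.02 Å. The calculation supplies the reference lengths as well: H7-O7 at 0.98 Å at the path's reactant end, and O2-H7 at 1.01 Å at the path's product end.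

How much of each bond is present in that structure? Wiberg bond orders stem from GFN2-xTB. The forming bonds show a bond order of 0.39 for C10-C6 at the saddle and a bond order of 0.14 for O2-H7. The breaking bond shows a bond order of 0.70 for H7-O7. Further bonds around the reacting atoms show a bond order of 1.36 for C4-C6, a bond order of 1.35 for N8-C4 and a bond order of 1.40 for C10-O2.

What remains to be asked is the energy: how high is the barrier, and where does the step finish? Energies and coordinates come from the neural network potential OrbMol v2. Gas-phase electronic energy is meant, counted from the partners' complex, unless noted. This step has a 16.1 kcal/mol barrier. For the balance of the step, the computation finds a reaction energy that comes to 2.8 kcal/mol between the path's two minima. The path began from one initial conformer. The potential aims to copy ωB97M-V with def2-TZVPD. To agree with DFT on like steps, the energy of the saddle point was lowered by three tenths of a kcal/mol.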